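As drawn, the dipole `N#C[C:6]#[N+:4][O-:1]` carries a cyano group on C6, which is joined through N4 to the terminal oxygen O1. In the quinone `O=C1[CH:8]=[CH:3]C(=O)C(F)=C1`, C3 and C8 each bear a hydrogen and each sit next to a carbonyl group, while the fluorine stands on the other ring double bond. C6-C3 forms and O1-C8 forms, giving the fused product `N#C[C:6]1=[N:4][O:1][C@@H:8]2C(=O)C=C(F)C(=O)[C@H:3]12`; C3-C8 drops to a single bond and C6-N4 drops to a double bond. At the transition state the reacting atoms form a ring of five atoms.

The forecaster reasoned that the cyano-substituted dipole is compact and should pay little distortion on the way to the saddle point. It reasoned that the flanking carbonyl groups would stabilise developing charge at C3 and C8, and that the fluorine should matter little. A low barrier was therefore expected. For the reaction energy, the forecaster argued that trading two pi bonds for two sigma bonds should release much energy, and that lost conjugation in the quinone would temper this.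

A convention is needed for the energies: the level is ωB97M-V/def2-TZVP//B3LYP-D3(BJ)/def2-SVP in the gas phase and the energies are given in electronic energy, unless something else is named; a barrier is counted from the separated molecules. With these settings the cycloaddition has a 13.1 kcal/mol barrier in electronic energy above the separated molecules at ωB97M-V/def2-TZVP//B3LYP-D3(BJ)/def2-SVP in the gas phase. The blind forecast of 9.0 kcal/mol for the barrier in electronic energy above the separated molecules at ωB97M-V/def2-TZVP//B3LYP-D3(BJ)/def2-SVP in the gas phase lies 4.1 kcal/mol under the calculated value. On the energy balance of the two sides, the blind forecast of -42.0 kcal/mol for the reaction energy in electronic energy between the separate, relaxed molecules of the two sides at ωB97M-V/def2-TZVP//B3LYP-D3(BJ)/def2-SVP in the gas phase lies 1.4 kcal/mol under the calculated value and counts as a hit.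

The same saddle point can be quoted in other kinds of energy. For the vibrational ground state, going from electronic energy to electronic energy with zero-point energy at B3LYP-D3(BJ)/def2-SVP in the gas phase moves the barrier, counted from the separated molecules, by 0.0 kcal/mol, which counts as about the same. The enthalpy of activation is the difference in heat content between the saddle point and the reactants, thermal terms included. Here going from electronic energy to enthalpy at B3LYP-D3(BJ)/def2-SVP in the gas phase moves the barrier, counted from the separated molecules, by 0.4 kcal/mol, which counts as about the same. The next kind is the free energy, where the step has a 24.3 kcal/mol barrier in free energy (harmonic, 1 atm) above the separated molecules at ωB97M-V/def2-TZVP//B3LYP-D3(BJ)/def2-SVP in the gas phase. Treating the low modes differently yields a 25.0 kcal/mol barrier in free energy (low modes after Grimme, 1 atm) above the separated molecules at ωB97M-V/def2-TZVP//B3LYP-D3(BJ)/def2-SVP in the gas phase. Changing the standard state leaves a 22.4 kcal/mol barrier in free energy (harmonic, 1 M) above the separated molecules at ωB97M-V/def2-TZVP//B3LYP-D3(BJ)/def2-SVP in the gas phase.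

Turning to the level of theory on fixed geometries, the barrier in electronic energy above the separated molecules in the gas phase, always with the saddle point and the minima on both sides as optimised at B3LYP-D3(BJ)/def2-SVP, comes to 9.9 kcal/mol at B3LYP-D3(BJ)/def2-SVP, 14.3 kcal/mol at ωB97X-D/6-311+G(d,p), 13.3 kcal/mol at ωB97X-D/def2-SVP, 16.1 kcal/mol at ωB97X-D/def2-TZVP and 13.1 kcal/mol at ωB97M-V/def2-TZVP. Among the continuum media, going from the gas phase to the SMD (solvation model based on density) continuum model of acetonitrile at B3LYP-D3(BJ)/def2-SVP, in electronic energy, moves the barrier, counted from the separated molecules, by 0.0 kcal/mol, which counts as about the same, whereas going from the gas phase to the SMD (solvation model based on density) continuum model of toluene at B3LYP-D3(BJ)/def2-SVP, in electronic energy, raises the barrier, counted from the separated molecules, by 1.5 kcal/mol.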